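The bonds to deal with in `C[C@@:3](C(N)=O)([CH2:8][CH:1]=[CH2:2])[CH:9]=[CH2:4]>>C/[C:3](C(N)=O)=[CH:9]\[CH2:4][CH2:2][CH:1]=[CH2:8]` are C2-C4, which has to form, and C8-C3, which has to break. Those are the two carbon-carbon single bonds at stake, so I mark them on the drawing and read the rest around them.

C3 is the quaternary carbon in the middle of the reactant. It carries a methyl group, a primary amide, the methylene C8 and the vinyl carbon C9. C8 is bonded to C1, and C1 is double-bonded to the terminal carbon C2. C9 is double-bonded to the terminal carbon C4. Walk along the chain and the atoms run C2, C1, C8, C3, C9, C4: two alkenes joined through the C8-C3 bond, the layout of a Cope rearrangement. C2 and C4 are the two ends of that chain, and they are the atoms that have to meet.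

The double bonds have to move as well. On the allyl arm, C2-C1 drops to a single bond and C1-C8 rises to a double bond. On the vinyl arm, C9-C4 drops to a single bond and C3-C9 rises to a double bond.

Now read the product from the amide end. C3 is an alkene carbon that holds the methyl group and the amide, and its partner C9 bears one hydrogen. C9 is bonded to C4, C4 to C2 and C2 to C1, and C1 and C8 make up the terminal alkene. Reactant and product are both open chains. C3 has four different groups in the reactant, so it is a stereocentre there, and in the product that stereocentre is gone.

At the transition state the six atoms C1, C2, C3, C4, C8 and C9 form the ring of reacting atoms, and the calculation finds that ring as a boat, with the amide carbonyl group s-trans to the developing C3-C9 double bond. How high is the barrier to this reorganisation?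

No structure was relaxed in a solvent: each number there rests on single points at the gas-phase geometries and is set against the gas phase; energies are electronic, at B3LYP-D3(BJ)/def2-SVP, the barrier counted from the minimum at the reactant end of the path; 0.5 kcal/mol or less counts as about the same. The calculation finds a barrier of 37.4 kcal/mol in the gas phase. Acetonitrile lowers the barrier by 1.7 kcal/mol in the conductor-like model and lowers it by 2.0 kcal/mol in SMD. Toluene lowers the barrier by 0.9 kcal/mol in the conductor-like model and lowers it by 1.0 kcal/mol in SMD. In the conductor-like model the barrier comes out 0.8 kcal/mol lower in acetonitrile than in toluene. The amide group stands on C3, one of the reacting atoms. Charges are IAO charges. The labelled atoms are the six carbons C1, C2, C3, C4, C8 and C9 as drawn: C2-C4 forms, C8-C3 breaks, C2-C1 and C9-C4 drop to single bonds, and C1-C8 and C3-C9 rise to double bonds. At the transition state the labelled atoms bear about as much charge, signs aside, as at the reactant end of the path. Take 100 steps computed alike whose labelled atoms bear about as much charge, signs aside, at the transition state: acetonitrile in the conductor-like model lowers the barrier in 54 of them, leaves it about the same in 33 and raises it in 13; this step is among the 54 with the lower barrier; in SMD acetonitrile lowers this step's barrier. With the geometries unchanged, a better level, ωB97M-V/def2-TZVP, gives this step a gas-phase barrier of 46.2 kcal/mol.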